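On our board stands one chain: an aldimine carbon joined to an imidate carbon, whose oxygen carries a formyl group. Here it is with its products, `[H]/N=[CH:7]\[C:2](=N\[H])[O:3][CH:9]=O>>N=[C:2]=[O:3].[H]/N=[CH:7]\[CH:9]=O`. The chain comes apart into an isocyanic acid molecule and an imino aldehyde. As drawn, C9-C7 forms, while C2-C7 breaks and C9-O3 breaks. For the far side of the path we keep in mind that the product end of the path is one complex in which the product molecules lie side by side.

Reactant end of the path, transition state, product end: in that order, the labelled atoms' IAO charges, at B3LYP-D3(BJ)/def2-SVP, in e: C7 0.02, -0.06, -0.01; C2 0.31, 0.42, 0.52; O3 -0.35, -0.44, -0.36; C9 0.40, 0.33, 0.22. C2 is the imidate carbon, bonded to an imine nitrogen, to the ester oxygen and to the aldimine carbon, and among the labelled atoms C2 has become more positive by 0.11 e on the way to the transition state, more than any other. Taken together, the labelled atoms bear more charge, whatever its sign, at the transition state than at either end of the path. By the transition state about half of the shift in charge on the labelled atoms has taken place.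

Again reactant end, transition state, product end of the path: the Wiberg orders (IAO basis, at B3LYP-D3(BJ)/def2-SVP) of the bonds that change: C9-C7 0.00, 0.45, 1.00; C2-C7 1.00, 0.52, 0.00; C9-O3 1.04, 0.35, 0.00; C2-O3 0.91, 1.38, 1.87. C9 is the formyl carbon and O3 the oxygen that ties it to the imidate carbon; C7 is the aldimine carbon that receives the formyl group. In the calculation, among the bonds that form or break the one furthest along at the transition state is C9-O3, which breaks, at 67% of its change in bond order; the one least far along is C9-C7, which forms, at 45%. C2 sits next to the C9-O3 bond, bonded directly to its oxygen end. At the transition state the reacting atoms close a ring of four: the formyl carbon, the ester oxygen, the imidate carbon and the aldimine carbon. Over the bonds that form or break (C9-C7, C2-C7 and C9-O3), and not over those that only change their order, the synchronicity at the transition state comes to 0.87; at 1 all of them would have gone through the same share of their change in bond order. For the passage of the formyl group from oxygen to carbon through that ring we get a barrier of 77.8 kcal/mol in electronic energy above the minimum at the reactant end of the path at ωB97M-V/def2-TZVP//B3LYP-D3(BJ)/def2-SVP in the gas phase.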